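Let us start with what the drawing gives us, before any number goes on the board. Here is the 2-chlorophenyl member as a reaction: `Clc1ccccc1[N:6]=[N+:8]=[N-:1].COC(=O)[CH:9]=[CH2:7]>>COC(=O)[C@@H:9]1[N:1]=[N:8][N:6](c2ccccc2Cl)[CH2:7]1`. The other member has the azide `[N-:1]=[N+:8]=[N:6]c1cccc(Cl)c1` in place of `[N-:1]=[N+:8]=[N:6]c1ccccc1Cl`, and the alkene `[CH2:7]=[CH:9]C(=O)OC` stays the same in both. We see that N6 carries the aryl ring, N8 stands in the middle of the azide chain and N1 is its free end. On the alkene, C9 bears the ester group and C7 is a methylene end. Two bonds form, N6-C7 and N1-C9, and a five-membered ring closes.

We change one thing: the place of the chlorine on the aryl ring. That ring is attached to N6, an atom that gains a bond, and the chlorine itself sits on none of the reacting atoms. In the 2-chlorophenyl member it stands on the ring carbon next to the carbon bonded to N6. In the 3-chlorophenyl member one ring carbon stands between those two.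

What might we look for from the structures alone? The forecaster reasoned that chlorine in either position would draw electron density from the ring and weaken the azide as a nucleophile. It reasoned, mistakenly, that the chlorine next to the azide would also twist the aryl ring out of conjugation in the reactant; in fact the azide can point away from a single ortho chlorine and stay in the plane of the ring. The forecaster reasoned that conjugation would be lost anyway at the transition state as N6 began to pyramidalize. It concluded that the 2-chlorophenyl member should lose less on the way to the transition state. The forecaster assumed a small penalty from the chlorine at the transition state, since C7 would carry only hydrogens. The forecaster expected the 2-chlorophenyl azide to have the lower barrier, and it guessed a size for the gap.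

Here the level is ωB97M-V/def2-TZVP//B3LYP-D3(BJ)/def2-SVP in the gas phase, energies are told in electronic energy and a barrier is measured from the separated molecules, save where something else is named. The blind forecast that the 2-chlorophenyl member would have the lower barrier holds: the barrier in electronic energy above the separated molecules at ωB97M-V/def2-TZVP//B3LYP-D3(BJ)/def2-SVP in the gas phase for the 2-chlorophenyl member, 14.2 kcal/mol, is lower than that for the 3-chlorophenyl member, 16.2 kcal/mol. The blind forecast of 1.2 kcal/mol for the gap by which the 2-chlorophenyl member would lie below the other, both barriers taken in electronic energy above the separated molecules at ωB97M-V/def2-TZVP//B3LYP-D3(BJ)/def2-SVP in the gas phase, came out 0.8 kcal/mol too small, which counts as a hit. Setting the two members side by side once more, the barrier in electronic energy above the separated molecules at ωB97M-V/def2-TZVP//B3LYP-D3(BJ)/def2-SVP in the gas phase of the 2-chlorophenyl member lies 2.0 kcal/mol below that of the 3-chlorophenyl member.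

Now we turn to the two transition states. The aryl ring stands on N6. The bonds to ask about are N6-C7 and then N1-C9. We write the lengths for the 2-chlorophenyl member on the board: N6-C7 at the transition state of the 2-chlorophenyl member, 2.04 Å, is shorter than N1-C9, 2.20 Å. Beside them go those of the other member: N6-C7 at the transition state of the 3-chlorophenyl member, 2.06 Å, is shorter than N1-C9, 2.21 Å.

Charges come in now as well, and we fix their meaning: bond orders are Wiberg bond orders in the IAO basis and charges are IAO charges, at B3LYP-D3(BJ)/def2-SVP. Comparing the members atom by atom, the two members are about the same in the N6-C7 distance, the N1-C9 distance, the charge on N6, the charge on N1, the charge on C7 and the charge on C9, all at the transition state. As for the place on the path, the transition state is early in both members.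

Where does the step end? The reaction energy in electronic energy between the separate, relaxed molecules of the two sides at ωB97M-V/def2-TZVP//B3LYP-D3(BJ)/def2-SVP in the gas phase for the 3-chlorophenyl member, -28.7 kcal/mol, and that for the 2-chlorophenyl member, -29.6 kcal/mol, are about the same.

One more line goes on the board, for the barriers at the geometry's own level: the barrier in electronic energy above the separated molecules at B3LYP-D3(BJ)/def2-SVP in the gas phase for the 3-chlorophenyl member, 10.6 kcal/mol, and that for the 2-chlorophenyl member, 9.8 kcal/mol, are about the same.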